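Look at the board with me: `COC/[N:1]=[C:4](\C)[O:7][c:6]1ccccc1>>COC[N:1]([C:4](C)=[O:7])[c:6]1ccccc1`. What strikes you at first sight? The forecaster pictured the lone pair of N1 attacking the ipso carbon C6 while the C6-O7 bond loosened.

Now read the drawing with care. On the left, C4 carries the methyl group and a double bond to N1, O7 joins C4 to the phenyl ring, and N1 bears the methoxymethyl group. On the right, the ring stands on N1. C6-N1 forms and C6-O7 breaks, O7-C4 rises to a double bond and C4-N1 drops to a single bond. The step drawn here, read from left to right, is a Chapman rearrangement.

What would such a move cost? The forecaster reasoned that N1, C4, O7 and C6 would be tied into one constrained cycle at the transition state. It reasoned that the ipso carbon would pass through a tetrahedral arrangement and that the ring would give up part of its stabilisation and take on some negative charge. The forecaster argued that a ring with no electron-withdrawing substituent should stabilise that charge poorly. The forecaster judged the methoxymethyl group a weak donor of small help and the methyl group on C4 inert. It reasoned that the amide on the right would be much the more stable end, but it judged that the constrained cycle and the lost ring stabilisation should count for more in the barrier.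

And the transition state itself? The forecaster reasoned that C6 should stand roughly midway between N1 and O7 because both partial bonds would have to hold the cycle together. It expected C6-N1 to be a little longer than C6-O7 since nitrogen would be the larger atom and the nucleophile would approach from a distance. It thought the strong driving force would pull the transition state toward the reactant, yet the constraint of the cycle should keep it central.

Now to the calculation. Throughout, energies are given in electronic energy at ωB97M-V/def2-TZVP//B3LYP-D3(BJ)/def2-SVP in the gas phase, unless something else is named, and a barrier is counted from the minimum at the reactant end of the path. The path has a single stage.

How high is the climb? Begin with the surrounding medium, three continuum settings in all. Going from the gas phase to a conductor-like polarizable continuum model of toluene at B3LYP-D3(BJ)/def2-SVP, in electronic energy, moves the barrier, counted from the reactant at its lowest located minimum, by 0.6 kcal/mol, which counts as about the same. Next, going from the gas phase to the SMD (solvation model based on density) continuum model of toluene at B3LYP-D3(BJ)/def2-SVP, in electronic energy, moves the barrier, counted from the reactant at its lowest located minimum, by 0.8 kcal/mol, which counts as about the same. And for the third setting, going from the gas phase to the SMD (solvation model based on density) continuum model of acetonitrile at B3LYP-D3(BJ)/def2-SVP, in electronic energy, lowers the barrier, counted from the reactant at its lowest located minimum, by 1.4 kcal/mol. Now the saddle point itself: the barrier in electronic energy above the minimum at the reactant end of the path in the gas phase, always with the saddle point and the minima on both sides as optimised at B3LYP-D3(BJ)/def2-SVP, comes to 40.0 kcal/mol at B3LYP-D3(BJ)/def2-SVP, 44.8 kcal/mol at M06-2X/6-31G(d), 38.4 kcal/mol at PBE0-D3(BJ)/def2-TZVP, 40.4 kcal/mol at ωB97X-D/6-311+G(d,p) and 41.0 kcal/mol at ωB97M-V/def2-TZVP. The blind forecast of 40.0 kcal/mol for the barrier in electronic energy above the minimum at the reactant end of the path at ωB97M-V/def2-TZVP//B3LYP-D3(BJ)/def2-SVP in the gas phase came out 1.0 kcal/mol too low, which counts as a hit. The step as a whole comes with a reaction energy of -18.9 kcal/mol in electronic energy between the minima at the two ends of the path at ωB97M-V/def2-TZVP//B3LYP-D3(BJ)/def2-SVP in the gas phase.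

Where do the atoms stand at the saddle point? Take the oxygen side, where the path starts from a C6-O7 distance of 1.39 Å at the reactant end of the path. The optimised saddle point has a C6-O7 distance of 1.73 Å at the transition state. The forecast of 1.85 Å for C6-O7 came out 0.12 Å too long, which counts as a hit. On the nitrogen side, the path ends with a C6-N1 distance of 1.43 Å at the product end of the path. The saddle point has a C6-N1 distance of 1.86 Å at the transition state. The forecast of 2.00 Å for C6-N1 came out 0.14 Å too long, which counts as a hit.

How far have the bonds come? For what follows, the charges are IAO charges and the bond orders are of Wiberg's kind, in the IAO basis, at B3LYP-D3(BJ)/def2-SVP. At the ipso carbon you find a C6-N1 bond order of 0.50 at the transition state and a C6-O7 bond order of 0.55. Around C4, the same structure has an O7-C4 bond order of 1.32 and a C4-N1 bond order of 1.51. What about the two heteroatoms? The computed path sets a charge of -0.39 e on N1 at the reactant end of the path beside a charge of -0.28 e on N1 at the transition state. For the oxygen, put a charge of -0.31 e on O7 at the reactant end of the path next to a charge of -0.38 e on O7 at the transition state.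

Finally, the progress of the two bonds at the ipso carbon. C6-N1 stands at 49% of its change in bond order, and C6-O7 stands at 44% of its change in bond order. The two forming and breaking bonds have made 46% of their change in bond order on average, with a synchronicity of 0.94 at the transition state. The blind forecast that the transition state would be central holds: the transition state is central.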